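What happens to the atoms in `COC(=O)C[C:2]#[N+:4][S-:5].C[C:1](C=O)=[CH2:8]>>COC(=O)C[C:2]1=[N:4][S:5][C@:1](C)(C=O)[CH2:8]1`, and what does each side of this step consist of?

Two bonds have to be made, C2-C8 and S5-C1, and no pair of atoms loses its bond outright. As drawn, from left to right, this step is a 1,3-dipolar cycloaddition of a nitrile sulfide to an alkene. On the left, the nitrile sulfide is a chain of C2, N4 and S5: C2 is triple-bonded to N4, N4 carries the formal positive charge, and S5, the end atom, carries the formal negative charge. C2 bears a methylene group that links it to a methyl ester. In the alkene, C1 is double-bonded to C8, C8 is a methylene end with two hydrogens, and C1 bears a methyl group and a formyl group. On the right stands one molecule with a five-membered ring of C2, N4, S5, C1 and C8, in which neither formal charge remains. The new bond C2-C8 joins the carbon end of the nitrile sulfide to the methylene end of the alkene, and the new bond S5-C1 joins its sulfur end to the carbon with the two substituents. C8-C1 drops to a single bond. C2-N4, triple on the left, is double in the ring. C1 now holds S5, C8, the methyl group and the formyl group, and the product is drawn with one configuration at this stereocentre.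

One set of geometries, optimised at B3LYP-D3(BJ)/def2-SVP, serves both levels; all energies are electronic energies in the gas phase; a reaction energy is the difference between the separate, relaxed molecules of the two sides. At B3LYP-D3(BJ)/def2-SVP this step's reaction energy is -45.6 kcal/mol; at B3LYP-D3(BJ)/def2-TZVP it is -40.9 kcal/mol: the reaction energy shifts by +4.7 kcal/mol. Within the class, over 792 counted steps, the median shift is +3.6 kcal/mol, with eight of ten between +2.7 kcal/mol and +4.7 kcal/mol; among those counted, this step lies at the upper end of that span. As to a further step of the class, its reaction energy at B3LYP-D3(BJ)/def2-SVP plus 3.6 kcal/mol stands for the one at B3LYP-D3(BJ)/def2-TZVP, with a margin of 1.1 kcal/mol, that span's farthest reach from its median; such a margin covers the move from one level to the other and says nothing of the error left at the second. On this step: -45.6 kcal/mol plus 3.6 kcal/mol gives -42.0 kcal/mol; at B3LYP-D3(BJ)/def2-TZVP the calculation gives -40.9 kcal/mol, a gap of 1.1 kcal/mol, inside the margin. B3LYP-D3(BJ)/def2-TZVP puts this step's reaction energy too high: on the same geometries ωB97M-V/def2-TZVP gives -52.3 kcal/mol.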